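The forecaster could see the two structures, the list of bonds that change, the level of theory and the medium. It could see no number of the calculation: no energy, no distance, no bond order. The step as drawn is `C/[C:5](O)=[N:7]/C[C:3](C)(C)[OH:4]>>C[C:5](O)([N:7]1C[C:3]1(C)C)[OH:4]`.

What do the structures show? In the reactant, C5 carries a methyl group and a hydroxyl group and is doubly bonded to N7. N7 is joined through a methylene group to C3, and C3 carries two methyl groups and the hydroxyl oxygen O4. In the product, N7 stands in a three-membered ring with that methylene group and C3. C5 now carries two hydroxyl groups, the methyl group and N7. Between the two structures, C3-N7 forms, C5-O4 forms, C3-O4 breaks and C5-N7 drops to a single bond. At the transition state the reacting atoms form a ring of four atoms.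

What should such a step cost, and what should its saddle point look like? The forecaster pictured a concerted substitution at the tertiary carbon C3. The forecaster reasoned that N7 would close onto C3 while O4 swung across to C5. The forecaster judged that the ring of four atoms would give poor orbital overlap for both the attack and the migration. The forecaster concluded that the small ring and the two hydroxyl groups on one carbon should make the step clearly uphill, and that a late, product-like transition state should come with it. The forecaster expected the barrier to stand above that of a simple ring closure onto a good leaving group. It reasoned that an unactivated hydroxyl group leaving a tertiary carbon would add to the cost. The forecaster expected the nitrogen to arrive at C3 while the oxygen was still attached, and it guessed a distance for each of the two bonds at that carbon.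

How high is the barrier? Barriers are counted from the minimum at the reactant end of the path; unless something else is named they are given in electronic energy, in the gas phase, at ωB97M-V/def2-TZVP//B3LYP-D3(BJ)/def2-SVP. On that footing, the barrier in electronic energy above the minimum at the reactant end of the path in the gas phase, always with the saddle point and the minima on both sides as optimised at B3LYP-D3(BJ)/def2-SVP, comes to 76.7 kcal/mol at B3LYP-D3(BJ)/def2-SVP, 78.8 kcal/mol at M06-2X/def2-TZVP and 75.9 kcal/mol at ωB97M-V/def2-TZVP. The blind forecast of 55.0 kcal/mol for the barrier in electronic energy above the minimum at the reactant end of the path at ωB97M-V/def2-TZVP//B3LYP-D3(BJ)/def2-SVP in the gas phase was 20.9 kcal/mol too low. For the step from end to end, the calculation has a reaction energy in electronic energy between the minima at the two ends of the path at ωB97M-V/def2-TZVP//B3LYP-D3(BJ)/def2-SVP in the gas phase that comes to 21.5 kcal/mol.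

How long are the bonds at the saddle point? The product carries a C3-N7 distance of 1.46 Å at the product end of the path, and the optimised saddle point has a C3-N7 distance of 2.31 Å at the transition state. The forecast of 2.05 Å for C3-N7 was 0.26 Å too short.

The other bond at C3 comes next. The reactant carries a C3-O4 distance of 1.45 Å at the reactant end of the path, and the saddle point has a C3-O4 distance of 2.18 Å at the transition state. The forecast of 2.00 Å for C3-O4 was 0.18 Å too short.

What moves at this point of the path? The computed structure has a single imaginary frequency of 366i cm-1. C3-O4 makes up 83% of the stretching of the three forming and breaking bonds in the imaginary mode, C3-N7 makes up 9% of the stretching of the three forming and breaking bonds in the imaginary mode and C5-O4 makes up 8% of the stretching of the three forming and breaking bonds in the imaginary mode.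

By what kind of route do the bonds change? Along the path the bonds change in one stage. Along the path C5-O4 changes before C3-N7, and along the path C3-N7 lags behind C3-O4.

What remains is the look of the transition state. Bond orders are Wiberg bond orders in the IAO basis and charges are IAO charges, at B3LYP-D3(BJ)/def2-SVP. The saddle point carries a bond order of 0.28 for C3-N7 at the transition state, a bond order of 0.81 for C5-O4 and a bond order of 0.25 for C3-O4. The bond between C5 and N7 comes in with a bond order of 1.22 for C5-N7. On N7 the calculation has a charge of -0.39 e on N7 at the reactant end of the path, then a charge of -0.55 e on N7 at the transition state. C3-N7 stands at 28% of its change in bond order, C5-O4 stands at 83% of its change in bond order and C3-O4 stands at 73% of its change in bond order. The guess that the nitrogen would arrive at C3 while the oxygen was still attached does not hold: the oxygen has largely left before the nitrogen arrives. On average the three forming and breaking bonds stand at 61% of their change in bond order. As to the position of the saddle point along the path, the blind forecast that the transition state would be late holds: the transition state is late.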